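Read from left to right, `CC[C:8]#[N+:3][N-:6]C.Cl[C:7]#[CH:2]>>CC[c:8]1[n:3][n:6](C)[c:7](Cl)[cH:2]1` carries an ethyl group on C8 and a methyl group on N6 of the first partner, and a chlorine atom on C7 and a hydrogen atom on C2 of the second. As drawn, from left to right, this step is a 1,3-dipolar cycloaddition of a nitrile imine to an alkyne.

The nitrile imine `CC[C:8]#[N+:3][N-:6]C` presents an open chain of three reacting atoms: C8, N3 and N6. As drawn, C8 is triply bonded to N3, N3 carries the positive formal charge and N6 carries the negative formal charge. The ethyl group is attached to C8 through its methylene carbon, and the methyl group stands directly on N6. Each end of the chain thus bears one alkyl group, while the middle atom, N3, bears none. The alkyne `Cl[C:7]#[CH:2]` contributes two reacting atoms, C7 and C2, joined by a triple bond. Its chlorine atom stands directly on C7, and its hydrogen atom stands on C2.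

Two bonds form in this step. C8-C2 joins the carbon end of the chain to the hydrogen-bearing carbon of the alkyne, and N6-C7 joins the nitrogen end to the chlorine-bearing carbon. C8-N3 and C2-C7, each drawn as a triple bond in its reactant, are drawn as ring bonds in the product, and N3-N6 remains the link between the two nitrogen atoms.

The product `CC[c:8]1[n:3][n:6](C)[c:7](Cl)[cH:2]1` is a pyrazole whose ring atoms run C8, N3, N6, C7, C2 and back to C8. All the groups of the reactants are still in place there. The methyl group on N6 and the chlorine atom on C7 stand on neighbouring ring atoms. The ethyl group on C8 has N3 on one side and C2 on the other. C2 retains its hydrogen atom and lies between the two substituted carbons, C8 and C7, and N3 carries no group.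

At the saddle point, the reacting atoms C8, N3, N6, C7 and C2 form a ring of five atoms. The path was followed from that saddle point down to both ends.

At B3LYP-D3(BJ)/def2-SVP in the gas phase: electronic energies, counted from the complex of the two partners; a bond's progress is the share made of its change in Wiberg bond order between the path's two ends. 7.5 kcal/mol up to the saddle point, -113.4 kcal/mol from end to end of the path. At the saddle point C8-C2 measures 2.43 Å (bond order 0.19) and N6-C7 measures 2.42 Å (bond order 0.17). There the two forming bonds have come 14% of their way on the mean; in its class, 149 steps computed alike, the median is 15% and eight of ten lie between 13% and 17%: this step lies at the lower edge of that span. Halved at the median of their reaction energies, -107.9 kcal/mol, these steps show a median of 14% at the saddle points of the more downhill half and of 16% in the other half: in this class the two halves do not part clearly; this step is of the more downhill half. Its class beside two others computed alike, in the order of their median reaction energies; each gives that median and the median of how far the bonds have come at the saddle points: this step's own class, 149 steps: -107.9 kcal/mol, 15%; 120 steps of the kind a propargyl Claisen-type [3,3]-sigmatropic rearrangement to an allene: -24.9 kcal/mol, 38%; 333 steps of the kind a cheletropic loss of carbon monoxide from a cyclic ketone to a diene: +28.4 kcal/mol, 58%.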